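`C=C[N:3]=[N+:2]=[N-:8].c1cc(C[C:5]#[CH:1])co1>>C=C[n:3]1[n:2][n:8][cH:1][c:5]1Cc1ccoc1`

`C[N:3]=[N+:2]=[N-:8].c1cc(C[C:5]#[CH:1])co1>>C[n:3]1[n:2][n:8][cH:1][c:5]1Cc1ccoc1`

Taken from left to right as drawn, each of the two reactions is a 1,3-dipolar cycloaddition of an azide to an alkyne.

The vinyl member and the methyl member share the same alkyne, whose terminal carbon C1 carries hydrogen and whose inner carbon C5 carries a methylene group linked to a furan ring. They also share the azide chain of N3, N2 and N8, with a substituent on N3. In each member the left-hand side holds two separate molecules, the azide and the alkyne, and the right-hand side holds one molecule built around a ring of five atoms. That ring runs N3, N2, N8, C1, C5 and back to N3, and the methylene group with its furan stands on C5. The right-hand side has two bonds that the left-hand side lacks: N3-C5 and N8-C1. Gone from the right-hand side is the triple bond C5-C1, and those two atoms are ring neighbours there. The formal charges on N2 and N8 are gone as well. The one group that is changed is the substituent on N3: a vinyl group in the vinyl member, a methyl group in the methyl member. On both sides it is bonded directly to N3, an atom that gains a new bond, and on the right-hand side N3 is the ring nitrogen next to C5. N8 and C1 stand further off from the group.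

One definition serves both members: right-hand side less left-hand side, taken between the separate, relaxed molecules of the two sides; lower means more negative or less positive, and a lower member is named only where the two differ by more than 1.0 kcal/mol; the structures of reactants and products were optimised once, at B3LYP-D3(BJ)/def2-SVP, and both levels use them; the four reaction energies are electronic energies, computed for the gas phase.

At M06-2X/def2-TZVP, -69.0 kcal/mol is computed as the reaction energy of the vinyl member, -73.2 kcal/mol as that of the methyl member; the methyl member's reaction energy is the lower of the two, by 4.2 kcal/mol.

At ωB97M-V/def2-TZVP the reaction energy of the vinyl member is -72.6 kcal/mol and that of the methyl member -76.5 kcal/mol; the methyl member's reaction energy is the lower of the two, by 3.9 kcal/mol.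

On paper, the methyl member's reaction forwards and the vinyl member's backwards add up to an exchange, whose energy is the methyl member's reaction energy less the vinyl member's.

As the level changes, the vinyl member's reaction energy shifts by -3.6 kcal/mol, the methyl member's by -3.3 kcal/mol: the difference goes from -4.2 kcal/mol to -3.9 kcal/mol, a change of 0.3 kcal/mol.

The count for this class covers 697 pairs built from 504 reactions: the median shift of a reaction energy is 3.5 kcal/mol in size, the median change of a difference 0.2 kcal/mol; eight in ten differences change by 0.4 kcal/mol or less; ranking is possible at M06-2X/def2-TZVP for 469 pairs: at ωB97M-V/def2-TZVP the ranking comes out the same in 432, opposite in none, too close to call in 37; this pair is one of the pairs counted for the class.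

On a further pair from this class, the difference at ωB97M-V/def2-TZVP can be put equal to the one at M06-2X/def2-TZVP, a rule that is off by 0.4 kcal/mol or less eight times out of ten; the lower member stays the lower in 432 of 469 pairs that can be ranked; a difference changes by 0.2 kcal/mol in the median, a reaction energy on its own shifts by 3.5 kcal/mol: at least twice as much; the accuracy of either level is not what these counts test.

This pair's own difference changes by 0.3 kcal/mol between the two settings, within the rule's 0.4 kcal/mol; the ranking is the same both times: the methyl member lies lower at M06-2X/def2-TZVP and at ωB97M-V/def2-TZVP.

How often such an estimate holds was counted on some computed cases of the class; for further cases it may hold less often.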